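We begin with the ring of atoms in which the bonds change, and for that we put the whole step on the board: `C/[N:5]=[N+:3](\C)[N-:9]c1cccc(F)c1.C[C:6]#[CH:1]>>C[N:5]1[N:3](C)[N:9](c2cccc(F)c2)[C:6](C)=[CH:1]1`. The atoms to watch are N5, N3 and N9 on the left-hand molecule, and C6 and C1 of the alkyne. At the saddle point these reacting atoms form a ring of five atoms.

Let us read the structures slowly. N5 carries a methyl group. N3 carries a methyl group and the formal positive charge. N9 carries the formal negative charge and a meta-fluorophenyl group. On the alkyne, C6 carries a methyl group and C1 a hydrogen.

As drawn, from left to right, this step is a 1,3-dipolar cycloaddition of an azimine to an alkyne.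

Two bonds form, N5-C1 and N9-C6. N5-N3 drops to a single bond. C1-C6 is drawn triple on the left and double on the right. The product as drawn has no formal charges.

Now to the energies. The saddle point and the minima on both sides are optimised at B3LYP-D3(BJ)/def2-SVP, and every other level is a single point on those geometries. How high is the barrier to this ring, what is the reaction energy, and by how much do these numbers differ from level to level?

Barriers are counted from the separated molecules; unless something else is named they are given in electronic energy, in the gas phase, at B3LYP-D3(BJ)/def2-SVP. We start from the level of the geometries, where the calculation finds a barrier in electronic energy above the separated molecules at B3LYP-D3(BJ)/def2-SVP in the gas phase that comes to 11.7 kcal/mol. Beside it on the board goes a reaction energy in electronic energy between the separate, relaxed molecules of the two sides at B3LYP-D3(BJ)/def2-SVP in the gas phase that comes to -64.1 kcal/mol.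

What do we get when we keep the functional and change only the basis set? This single point carries a barrier in electronic energy above the separated molecules at B3LYP-D3(BJ)/6-31G(d)//B3LYP-D3(BJ)/def2-SVP in the gas phase that comes to 10.7 kcal/mol. Next to it we write a reaction energy in electronic energy between the separate, relaxed molecules of the two sides at B3LYP-D3(BJ)/6-31G(d)//B3LYP-D3(BJ)/def2-SVP in the gas phase that comes to -63.2 kcal/mol. In electronic energy in the gas phase, the change from B3LYP-D3(BJ)/def2-SVP to B3LYP-D3(BJ)/6-31G(d)//B3LYP-D3(BJ)/def2-SVP moves the barrier, counted from the separated molecules, by 1.0 kcal/mol, which counts as about the same.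

Now we change functional and basis set at once. What stands on the board for this step now? We note a barrier in electronic energy above the separated molecules at PBE0-D3(BJ)/def2-TZVP//B3LYP-D3(BJ)/def2-SVP in the gas phase that comes to 14.2 kcal/mol. With it comes a reaction energy in electronic energy between the separate, relaxed molecules of the two sides at PBE0-D3(BJ)/def2-TZVP//B3LYP-D3(BJ)/def2-SVP in the gas phase that comes to -64.0 kcal/mol. In electronic energy in the gas phase, the change from B3LYP-D3(BJ)/def2-SVP to PBE0-D3(BJ)/def2-TZVP//B3LYP-D3(BJ)/def2-SVP raises the barrier, counted from the separated molecules, by 2.5 kcal/mol.

Two levels remain, and both use the same basis set. For this saddle point the calculation has a barrier in electronic energy above the separated molecules at M06-2X/6-311+G(d,p)//B3LYP-D3(BJ)/def2-SVP in the gas phase that comes to 14.9 kcal/mol. The two sides of the step are separated by a reaction energy in electronic energy between the separate, relaxed molecules of the two sides at M06-2X/6-311+G(d,p)//B3LYP-D3(BJ)/def2-SVP in the gas phase that comes to -63.3 kcal/mol. In electronic energy in the gas phase, the change from B3LYP-D3(BJ)/def2-SVP to M06-2X/6-311+G(d,p)//B3LYP-D3(BJ)/def2-SVP raises the barrier, counted from the separated molecules, by 3.2 kcal/mol.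

In the last column on the board we write a barrier in electronic energy above the separated molecules at ωB97X-D/6-311+G(d,p)//B3LYP-D3(BJ)/def2-SVP in the gas phase that comes to 16.3 kcal/mol. Under it goes a reaction energy in electronic energy between the separate, relaxed molecules of the two sides at ωB97X-D/6-311+G(d,p)//B3LYP-D3(BJ)/def2-SVP in the gas phase that comes to -64.2 kcal/mol. In electronic energy in the gas phase, the change from B3LYP-D3(BJ)/def2-SVP to ωB97X-D/6-311+G(d,p)//B3LYP-D3(BJ)/def2-SVP raises the barrier, counted from the separated molecules, by 4.6 kcal/mol.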